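`COC(=O)O[C@@H]1C[C@H:1]2[C:3](C(=O)OC)=[CH:2][C@@H:5]1[C:4](=O)[O:9]2`

Which bonds have to go at C5-C4 and C1-O9, and what takes their place, in this reaction: `COC(=O)O[C@@H]1C[C@H:1]2[C:3](C(=O)OC)=[CH:2][C@@H:5]1[C:4](=O)[O:9]2>>COC(=O)O[C@@H]1C[CH:1]=[C:3](C(=O)OC)[CH:2]=[CH:5]1.O=[C:4]=[O:9]`?

As drawn, from left to right, this step is a retro-Diels-Alder loss of carbon dioxide from the bicyclic adduct of a 2-pyrone and an alkene.

Good question, and it helps to read each side slowly. Two bonds break: C5-C4 and C1-O9. C5 and C1 are the two bridgeheads of the reactant, a bicyclic lactone. Three bridges join them. One bridge is C2 and C3, linked by a double bond. Another is C4 and O9, the carbonyl carbon and the ring oxygen of the lactone. The third is a pair of saturated carbons: a methylene next to C1, and next to C5 a methine that carries the methyl carbonate group through its oxygen. Any two of these bridges make a six-membered ring with the bridgeheads. C3 carries a methyl ester group and no hydrogen, while C1, C2 and C5 carry one hydrogen each. C4 also carries the carbonyl oxygen, which is bonded to C4 alone.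

Now look at the right side, where two molecules stand. One is carbon dioxide, built from C4, O9 and that carbonyl oxygen, and O9-C4 rises to a double bond there. The other is a cyclohexadiene, the six-membered carbon ring of the reactant with the lactone bridge gone. In this ring, C2-C3 drops to a single bond. C3-C1 rises to a double bond. C5-C2 rises to a double bond as well. The ester group stands on C3, an inner carbon of the diene chain.

Electronic energies in the gas phase are used throughout; each reaction energy is taken between the separate, relaxed molecules of the two sides; the geometries come from B3LYP-D3(BJ)/def2-SVP and stay the same at both levels.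

The reaction energy of this step is -4.0 kcal/mol at M06-2X/def2-TZVP, -2.3 kcal/mol at ωB97M-V/def2-TZVP: a shift of +1.7 kcal/mol.

In this class, with 384 steps counted, shifts run from +1.4 kcal/mol to +2.4 kcal/mol in eight cases of ten, with a median of +1.8 kcal/mol; this step is among those counted and lies inside that span.

For a further step of this class, the reaction energy at ωB97M-V/def2-TZVP is estimated as the one at M06-2X/def2-TZVP plus 1.8 kcal/mol, give or take 0.6 kcal/mol, as far as that span reaches from the median; that margin is on the change of level alone.

On this step: -4.0 kcal/mol plus 1.8 kcal/mol gives -2.2 kcal/mol; at ωB97M-V/def2-TZVP the calculation gives -2.3 kcal/mol, 0.1 kcal/mol away, inside the margin.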